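What can be read off the drawn structures before any energy is asked for? In `Br[C:9]#[N+:3][O-:7]` a bromine sits on C9, and O7 carries the formal negative charge next to the positive N3. In `C[C:2](C)=[CH:1]C=O` two methyl groups stand on C2, while C1 bears one hydrogen and the aldehyde group. C9-C1 forms and O7-C2 forms, and the product `C[C:2]1(C)[O:7][N:3]=[C:9](Br)[C@H:1]1C=O` holds a ring of five atoms.

How high should the climb be? The forecaster reasoned that the aldehyde group and the bromine would leave both partners somewhat deactivated toward each other. It reasoned that the two methyl groups on C2 would add to the barrier, and that the s-cis shape of the enal would cost a little extra. For the reaction energy the forecaster expected a strongly negative value, since two pi bonds would be traded for two sigma bonds. The forecaster thought that the lost conjugation of alkene and aldehyde would be the main cost.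

A number needs its convention: energies are given in electronic energy at ωB97M-V/def2-TZVP//B3LYP-D3(BJ)/def2-SVP in the gas phase, unless something else is named, and a barrier is counted from the separated molecules. For the saddle point the calculation finds a barrier in electronic energy above the separated molecules at ωB97M-V/def2-TZVP//B3LYP-D3(BJ)/def2-SVP in the gas phase that comes to 9.8 kcal/mol. On the height of the climb, the blind forecast of 15.0 kcal/mol for the barrier in electronic energy above the separated molecules at ωB97M-V/def2-TZVP//B3LYP-D3(BJ)/def2-SVP in the gas phase came out 5.2 kcal/mol too high. The blind forecast of -40.0 kcal/mol for the reaction energy in electronic energy between the separate, relaxed molecules of the two sides at ωB97M-V/def2-TZVP//B3LYP-D3(BJ)/def2-SVP in the gas phase came out 15.3 kcal/mol too high.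

Which kind of energy is meant? As a first correction, going from electronic energy to electronic energy with zero-point energy at B3LYP-D3(BJ)/def2-SVP in the gas phase moves the barrier, counted from the separated molecules, by 0.5 kcal/mol, which counts as about the same. Next, going from electronic energy to enthalpy at B3LYP-D3(BJ)/def2-SVP in the gas phase moves the barrier, counted from the separated molecules, by 0.2 kcal/mol, which counts as about the same. Then, going from electronic energy to free energy (harmonic, 1 atm) at B3LYP-D3(BJ)/def2-SVP in the gas phase raises the barrier, counted from the separated molecules, by 12.6 kcal/mol. What about the soft vibrations? After Grimme, each vibration's entropy lies between that of a harmonic oscillator and that of a free rotor, the softer the vibration the closer to the rotor, while zero-point energy and enthalpy stay harmonic. Treated in this way, the step has a barrier in free energy (low modes after Grimme, 1 atm) above the separated molecules at ωB97M-V/def2-TZVP//B3LYP-D3(BJ)/def2-SVP in the gas phase that comes to 22.4 kcal/mol. With the other standard state it has a barrier in free energy (low modes after Grimme, 1 M) above the separated molecules at ωB97M-V/def2-TZVP//B3LYP-D3(BJ)/def2-SVP in the gas phase that comes to 20.6 kcal/mol.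

From where is the count taken? The two partners can form a complex, and from it the computed step shows a barrier in electronic energy above the complex of the two partners at ωB97M-V/def2-TZVP//B3LYP-D3(BJ)/def2-SVP in the gas phase that comes to 15.0 kcal/mol. On the distance between the two zeros, counted from the complex of the two partners the barrier in electronic energy at B3LYP-D3(BJ)/def2-SVP in the gas phase is 7.2 kcal/mol higher than counted from the separated molecules. One caution: in a basis of this size each partner borrows the other's basis functions once the two are close, which lowers the complex and the transition state by a few kcal/mol against the separated molecules (basis-set superposition).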